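Two bonds are at stake in `O=[N+]([O-])c1ccc([CH:1]=[O+:7][BH3-:3])cc1>>O=[N+]([O-])c1ccc([CH2:1][O:7][BH2:3])cc1`: H3-C1 forms and B3-H3 breaks. The step drawn here, read from left to right, is a hydride shift from boron to carbon in the Lewis adduct of a borane and a carbonyl compound. The reactant, `[BH3-:3][O+:7]=[CH:1]c1ccc([N+](=O)[O-])cc1`, is the adduct of borane with para-nitrobenzaldehyde. Its carbonyl carbon C1 carries one hydrogen and the aryl ring, and it is joined by a double bond to O7. O7 bears a formal positive charge and is also bonded to B3. B3 bears a formal negative charge and carries three hydrogens, one of which is H3. The nitro group stands para to the ring position that carries C1. H3 passes from B3 to C1, and C1-O7 drops to a single bond. The product, `[BH2:3][O:7][CH2:1]c1ccc([N+](=O)[O-])cc1`, is an alkoxyborane in which O7 and B3 have no formal charge. In it, C1 is a benzylic methylene carbon bearing the former H3 and the hydrogen it had in the reactant. O7 links C1 and B3 through two single bonds, and B3, left with two hydrogens, has three neighbours. Every barrier here is an electronic energy at B3LYP-D3(BJ)/def2-SVP; barriers are heights above the reactant at its lowest located minimum; nothing was optimised in a solvent model: the gas-phase geometries are kept, and the energy in such a model is computed on them as they are. For this step the calculation gives a barrier of 18.5 kcal/mol in a conductor-like polarizable continuum model of acetonitrile and of 19.0 kcal/mol in the SMD (solvation model based on density) continuum model of acetonitrile; the shift with the change of model is +0.5 kcal/mol. Taking the 257 counted steps of the class together, the shift of the barrier has +0.6 kcal/mol as its median and +0.3 kcal/mol to +0.8 kcal/mol as the span of eight in ten; this step, itself counted, lies within that span. As for a further step of this class, the barrier in the conductor-like model of acetonitrile plus 0.6 kcal/mol serves as the estimate of the one in the SMD model of acetonitrile, plus or minus 0.3 kcal/mol (so far does the span reach from its median); no error of a continuum model is in that margin, only the spread of the shift. For the step at hand, 18.5 kcal/mol plus 0.6 kcal/mol gives 19.1 kcal/mol, and the calculation in the SMD model of acetonitrile has 19.0 kcal/mol; the gap, 0.1 kcal/mol, lies inside the margin; had nothing been added, 0.5 kcal/mol would lie between the two.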